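The left side is `C[N@+:5](Cc1ccccc1)([CH2:1][C:8]#[CH:9])[O-:4]`, a tertiary amine oxide: N5 carries a methyl group, a benzyl group, the oxygen O4 and the methylene carbon C1, and C1 is joined to C8 of a terminal alkyne made up of C8 and C9. The right side is `C[N:5](Cc1ccccc1)[O:4][CH:9]=[C:8]=[CH2:1]`, a neutral hydroxylamine whose oxygen bears an allene chain. As drawn, from left to right, this step is a [2,3] shift of propargylamine N-oxides to O-allenyl hydroxylamines.

The left side has formal charges, plus on N5 and minus on O4; the right side has none. The two sides are isomers. On the left, N5 bears four different groups and is drawn with a defined configuration; on the right, it bears three groups and no configuration is drawn. In the reactant, O4, N5, C1, C8 and C9 stand as five atoms in a row, and the two ends of that row, O4 and C9, share no bond. On the product side, C9-O4 is the new bond, joining the oxygen to the former terminal alkyne carbon. C1-N5 is lost, which cuts the nitrogen from the methylene carbon. C8-C1 rises to a double bond. C9-C8 is a triple bond on the left and a double bond on the right. C8 is now the central carbon of the allene, C1 its methylene end, and C9 the allene carbon that bears the oxygen.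

Throughout this class one molecule becomes another; the geometries, the harmonic frequencies and the energies all come from one level, B3LYP-D3(BJ)/def2-SVP in the gas phase; both reaction energies are taken between the reactant and the product, each at its lowest located minimum, the reactant side's energy being taken off the product side's; free energies are for ideal gases at 298.15 K, each species at 1 atm; the entropy term of a correction is minus that temperature times the change of entropy, so a loss of entropy gives it a plus sign. The correction of this step is -2.5 kcal/mol: its reaction energy is -17.6 kcal/mol in electronic energy and -20.1 kcal/mol in free energy. The entropy term alone comes to -1.9 kcal/mol: as many molecules leave as entered, and what changes is mostly vibration; the remaining -0.6 kcal/mol of the correction comes from zero-point energy and thermal enthalpy. Class aside, over 17,607 computed steps in which one molecule becomes another, none larger than 26 non-hydrogen atoms, the correction has a median of +0.1 kcal/mol, and four in five lie between -1.6 kcal/mol and +3.1 kcal/mol; without a class to go by, the rule by the count of molecules gives the estimate: the electronic reaction energy itself, with a margin of 3.0 kcal/mol. Within the class, over 36 counted steps, the correction has its median at -1.8 kcal/mol; -2.7 kcal/mol to -1.6 kcal/mol holds four of five; this step lies inside that range. On a further step of the class the estimate of the reaction energy in free energy is its electronic reaction energy less 1.8 kcal/mol, with a margin of 0.9 kcal/mol (how far that range reaches from its median: at least four in five of the counted steps stay within that margin); the two margins come from how far the corrections scatter; the error of the level itself is in neither. Worked on this step, the rule by the count of molecules keeps -17.6 kcal/mol; the calculation has -20.1 kcal/mol; the two lie 2.5 kcal/mol apart, inside the count's margin of 3.0 kcal/mol. With the class known, -17.6 kcal/mol less 1.8 kcal/mol comes to -19.4 kcal/mol, which leaves 0.7 kcal/mol to the computed -20.1 kcal/mol, inside the class's margin of 0.9 kcal/mol; here the class's rule comes nearer. With the geometries unchanged, a better level, ωB97M-V/def2-TZVP, gives this step an electronic reaction energy of -11.7 kcal/mol.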